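`CO[C:6](=O)[C@@H:7]1[C@@H:2]([c:4]2ccc(Cl)cc2)[CH2:8][CH2:5][N:1](S(=O)(=O)c2ccccc2)[CH2:3]1`

Rings first. A piperidine sits in the middle, and each aromatic ring hangs off it by a single bond without sharing any atom: a chlorophenyl ring attaches directly at C2 through C4, with the chlorine opposite that attachment, while a phenyl ring reaches N1 through the sulfur of a sulfonyl group. A methyl ester completes the picture, attached at C7 through its carbonyl carbon C6.

`CO[C:6](=O)[C@@H:7]1[C@@H:2]([c:4]2ccc(Cl)cc2)[CH2:8][CH2:5][N:1](S(=O)(=O)c2ccccc2)[CH2:3]1`

What happens here is a piperidine ring leaving its chair. The atoms that move are the ring itself, C7-C3-N1-C5-C8-C2, with the bond from C2 back to C7 closing it. C2 and C7 are neighbours and carry the aryl group and the ester, one each. C3 and C5 flank N1, and C8 is a plain methylene between C5 and C2. The drawing fixes the configuration at C2 and C7, yet it leaves the ring's fold open.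

The source of both geometries and energies is the neural network potential OrbMol v2. My questions go in order. Where do the ester and the aryl group point at the outset? C6 on C7 is equatorial and C4 on C2 is equatorial in the starting chair. What shape waits at the far end of the step? The two minima are a chair and a twist-boat. Does the nitrogen, with its sulfonyl group, keep its geometry along the way? The sum of the three bond angles at N1 moves from about 355° through 355° at the saddle to about 350°. How deeply is the ring folded at each stop? In the chair the total pucker of the ring is 0.55 Å, at the transition state 0.55 Å, in the twist-boat 0.75 Å.

The potential approximates ωB97M-V with def2-TZVPD. Now for the cost of the motion, and for how firmly the end point holds the ring.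

Energies are gas-phase electronic energy, counted from the first minimum, except where stated. The path from the start passes a saddle point 11.0 kcal/mol above the start in electronic energy, and the thermal correction gives 11.3 kcal/mol as the free energy of activation at 298 K (low modes after Grimme). The path was followed from one initial conformer. The step ends 5.4 kcal/mol above its start in electronic energy. The free energy of the step at 298 K comes to 5.3 kcal/mol. The twist-boat sits behind a return barrier of 5.6 kcal/mol in electronic energy. Does the path carry on to complete the ring flip? The step stops before the inverted chair, which was left out.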